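I read the drawn structures before anything else. The first reactant is `C[C:8](=O)[NH2:2]`. C8 is a carbonyl carbon. It carries a methyl group, a doubly bonded oxygen and the amino nitrogen N2. The second reactant is `N[CH:1](N)O`. C1 carries two amino groups, a hydroxyl group and the hydrogen H1. The products are `C[C:8](=O)[C:1](N)(N)O` and `[NH3:2]`.

Now I compare the two sides. C1-C8 forms. H1-N2 forms. C1-H1 breaks. C8-N2 breaks. That makes four changing bonds. The four reacting atoms C1, H1, N2 and C8 form a ring of four atoms at the transition state. In the product, C1 keeps its two amino groups and its hydroxyl group and sits next to the carbonyl carbon. N2 is found in ammonia, with the former H1 as its third hydrogen.

What would one expect from the structures alone? The forecaster reasoned that the three lone-pair groups on C1 push electron density toward the carbon and its hydrogen. It reasoned that C1 would attack the carbonyl carbon as a nucleophile once H1 begins to leave. The forecaster thought that the amide nitrogen would be a poor leaving group, because its lone pair is shared with the carbonyl group. The forecaster argued that giving up this sharing would cost energy, and that moving a hydrogen inside a four-membered ring would cost energy on top. The barrier was expected to exceed that of an ordinary acyl substitution. On geometry, the forecaster pictured the approach of C1 pushing N2 away from C8 early. It thought that H1 would still sit closer to C1 than to N2. The carbon-nitrogen bond should then be stretched a good deal, and the hydrogen-nitrogen distance should be moderately long. The forecaster concluded that C8-N2 would be further along than H1-N2.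

I turn to the saddle point and ask for the four distances. The calculation gives 2.34 Å for C1-C8 and 1.16 Å for H1-N2 and 1.63 Å for C1-H1 and 1.59 Å for C8-N2 at the transition state. The guess that H1 would still sit closer to C1 than to N2 does not hold. On the hydrogen-nitrogen distance: the forecast of 1.35 Å for H1-N2 came out 0.19 Å too long. On the carbon-nitrogen distance: the forecast of 1.85 Å for C8-N2 came out 0.26 Å too long.

Distances alone do not tell me how far a bond has changed. I need bond orders. A word on what they mean here: the bond orders are of Wiberg's kind, in the IAO basis and the charges are IAO charges, at B3LYP-D3(BJ)/def2-SVP on the data set's geometries. For the two bonds at the hydrogen the calculation gives a C1-H1 bond order of 0.22 at the transition state and an H1-N2 bond order of 0.56. For the two bonds at C8 it gives a C8-N2 bond order of 0.75 and a C1-C8 bond order of 0.26. As shares of each bond's change: C1-H1 has made 76% of its change in bond order, and H1-N2 has made 59% of its change in bond order. For the two bonds at the carbonyl carbon: C8-N2 has made 38% of its change in bond order, and C1-C8 has made 29% of its change in bond order. On the two bonds to N2: the blind forecast that C8-N2 would be further along than H1-N2 at the transition state does not hold: H1-N2 is further along than C8-N2 at the transition state. On the two bonds to C1: C1-H1 is further along than C1-C8 at the transition state.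

Where does the saddle point stand between the two sides? By the calculation, on average the four forming and breaking bonds stand at 51% of their change in bond order at the transition state, and this is a central transition state. How evenly do the four bonds share the change? The calculation gives a synchronicity of 0.78 at the transition state.

Which atoms hold charge in the ring? The calculation puts 0.29 e on H1 at the transition state and -0.46 e on N2.

Only now the energies. The convention comes before them: what follows is electronic energy at B3LYP-D3/TZVP in the gas phase wherever nothing else is named, with each barrier counted from the separate reactants, each as the data set optimised it on its own. The energies are the RGD1 data set's own, at B3LYP-D3/TZVP; the set assigned the saddle point to this reaction with a trained classifier and reports no path followed from it at a DFT level; bond orders and charges are ours, at B3LYP-D3(BJ)/def2-SVP on the data set's geometries. How high is the climb? The calculation gives a barrier of 72.0 kcal/mol in electronic energy at B3LYP-D3/TZVP in the gas phase (above the separate reactants, each as the data set optimised it on its own). On that height: the blind forecast of 55.0 kcal/mol for the barrier in electronic energy at B3LYP-D3/TZVP in the gas phase (above the separate reactants, each as the data set optimised it on its own) came out 17.0 kcal/mol too low. How do the two sides compare? The calculation gives a reaction energy in electronic energy at B3LYP-D3/TZVP in the gas phase (between the molecules of the two sides, each as the data set optimised it on its own) that comes to 9.0 kcal/mol. For the way back the calculation gives a 63.0 kcal/mol reverse barrier in electronic energy at B3LYP-D3/TZVP in the gas phase (above the separate products, each as the data set optimised it on its own).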